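`CC(=O)O/[CH:5]=[CH:9]/[CH:4]=[CH:6]/C.N#C[C:1]#[CH:2]`

Let us draw the ring in which the bonds change: C1, C2, C5, C9, C4, C6, six atoms that close up at the saddle point. Four of them come from the diene `C/[CH:6]=[CH:4]/[CH:9]=[CH:5]/OC(C)=O`, where C5 bears the acetoxy group and C6 the methyl group. The other two come from the alkyne `[CH:2]#[C:1]C#N`, where C1 bears the cyano group and C2 a hydrogen. With labels the whole step is `CC(=O)O/[CH:5]=[CH:9]/[CH:4]=[CH:6]/C.N#C[C:1]#[CH:2]>>CC(=O)O[C@H:5]1[CH:9]=[CH:4][C@@H:6](C)[C:1](C#N)=[CH:2]1`.

We read the changes off the drawing. C6-C1 forms, and C5-C2 forms. Inside the diene, C6-C4 drops to a single bond and C9-C5 drops to a single bond, while C4-C9 rises to a double bond. In the alkyne, the triple bond C1-C2 is left as a double bond. The methyl-bearing end of the diene is joined to the cyano-bearing carbon, and the acetoxy-bearing end to the terminal carbon. The product `CC(=O)O[C@H:5]1[CH:9]=[CH:4][C@@H:6](C)[C:1](C#N)=[CH:2]1` is a cyclohexadiene with two stereocentres, C5 and C6.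

Now we need energies, and we say what they mean before we write any down: the level is B3LYP-D3(BJ)/def2-SVP in the gas phase and the energies are given in electronic energy, unless something else is named; a barrier is counted from the separated molecules. The saddle point and the minima on both sides are optimised there, and each further level is a single point on those structures. How high is the barrier at the geometry's own level? What does each of the other levels give for it? And how far is each of them from the geometry's own level?

For the geometry's own level we write on the board a 10.7 kcal/mol barrier in electronic energy above the separated molecules at B3LYP-D3(BJ)/def2-SVP in the gas phase. We keep the name of the functional and change the basis set, which brings a 9.6 kcal/mol barrier in electronic energy above the separated molecules at B3LYP-D3(BJ)/6-31G(d)//B3LYP-D3(BJ)/def2-SVP in the gas phase. The next basis set in this family yields a 13.6 kcal/mol barrier in electronic energy above the separated molecules at B3LYP-D3(BJ)/def2-TZVP//B3LYP-D3(BJ)/def2-SVP in the gas phase. Then we turn to the remaining two levels, where the calculation finds a 16.1 kcal/mol barrier in electronic energy above the separated molecules at M06-2X/6-311+G(d,p)//B3LYP-D3(BJ)/def2-SVP in the gas phase. Beside it we put a 15.2 kcal/mol barrier in electronic energy above the separated molecules at ωB97X-D/def2-SVP//B3LYP-D3(BJ)/def2-SVP in the gas phase.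

The reaction energies get a corner of the board to themselves. The optimisation level has a reaction energy in electronic energy between the separate, relaxed molecules of the two sides at B3LYP-D3(BJ)/def2-SVP in the gas phase that comes to -62.7 kcal/mol. The two other basis sets bring a reaction energy in electronic energy between the separate, relaxed molecules of the two sides at B3LYP-D3(BJ)/6-31G(d)//B3LYP-D3(BJ)/def2-SVP in the gas phase that comes to -64.2 kcal/mol and a reaction energy in electronic energy between the separate, relaxed molecules of the two sides at B3LYP-D3(BJ)/def2-TZVP//B3LYP-D3(BJ)/def2-SVP in the gas phase that comes to -57.3 kcal/mol. The remaining two entries are a reaction energy in electronic energy between the separate, relaxed molecules of the two sides at M06-2X/6-311+G(d,p)//B3LYP-D3(BJ)/def2-SVP in the gas phase that comes to -63.3 kcal/mol and a reaction energy in electronic energy between the separate, relaxed molecules of the two sides at ωB97X-D/def2-SVP//B3LYP-D3(BJ)/def2-SVP in the gas phase that comes to -69.6 kcal/mol.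

Now the shifts of the barrier, in the same order of levels. In electronic energy in the gas phase, the change from B3LYP-D3(BJ)/def2-SVP to B3LYP-D3(BJ)/6-31G(d)//B3LYP-D3(BJ)/def2-SVP lowers the barrier, counted from the separated molecules, by 1.1 kcal/mol. In electronic energy in the gas phase, the change from B3LYP-D3(BJ)/def2-SVP to B3LYP-D3(BJ)/def2-TZVP//B3LYP-D3(BJ)/def2-SVP raises the barrier, counted from the separated molecules, by 3.0 kcal/mol. In electronic energy in the gas phase, the change from B3LYP-D3(BJ)/def2-SVP to M06-2X/6-311+G(d,p)//B3LYP-D3(BJ)/def2-SVP raises the barrier, counted from the separated molecules, by 5.5 kcal/mol. In electronic energy in the gas phase, the change from B3LYP-D3(BJ)/def2-SVP to ωB97X-D/def2-SVP//B3LYP-D3(BJ)/def2-SVP raises the barrier, counted from the separated molecules, by 4.6 kcal/mol.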